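The ring of `C[C:1]1=[CH:9][CH2:3][CH2:13][CH:10]=[C:12]1c1ccco1` holds two neighbouring methylene carbons, C3 and C13, with H3 on C3 and H13 on C13. Each of these carbons has one further ring neighbour, C9 beside C3 and C10 beside C13, and each of those neighbours is a carbon of a double bond. The other ends of those double bonds are C1, which bears the methyl group, and C12, which bears the furan ring. The second molecule, `[CH2:7]=[CH2:4]`, is a bare double bond between C7 and C4. The change as drawn is `C[C:1]1=[CH:9][CH2:3][CH2:13][CH:10]=[C:12]1c1ccco1.[CH2:7]=[CH2:4]>>C[c:1]1[cH:9][cH:3][cH:13][cH:10][c:12]1-c1ccco1.[CH3:7][CH3:4]`. The step drawn here, read from left to right, is a transfer of two hydrogens from a dihydroarene to an alkene, drawn as one step. H3-C7 and H13-C4 form, H3-C3 and C13-H13 break, C7-C4 drops to a single bond, and C3-C13 gains double-bond character.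

How high is the saddle point between these two ends? Which number stands for the barrier once zero-point energy, enthalpy and free energy enter? How far does that number move with the level of theory on the same geometries, and does a continuum solvent move it at all?

Unless something else is named, barriers are counted from the separated molecules and given in electronic energy, in the gas phase, at ωB97M-V/def2-TZVP//B3LYP-D3(BJ)/def2-SVP. For this saddle point the calculation finds a barrier that comes to 34.9 kcal/mol in electronic energy above the separated molecules at ωB97M-V/def2-TZVP//B3LYP-D3(BJ)/def2-SVP in the gas phase. Including the zero-point term yields a barrier that comes to 32.5 kcal/mol in electronic energy with zero-point energy above the separated molecules at ωB97M-V/def2-TZVP//B3LYP-D3(BJ)/def2-SVP in the gas phase.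

The enthalpy of activation is the difference in enthalpy between the saddle point and the separated molecules, with vibrational, rotational and translational thermal energy included at constant pressure. Enthalpy brings a barrier that comes to 31.6 kcal/mol in enthalpy above the separated molecules at ωB97M-V/def2-TZVP//B3LYP-D3(BJ)/def2-SVP in the gas phase. Passing to free energy yields a barrier that comes to 43.4 kcal/mol in free energy (harmonic, 1 atm) above the separated molecules at ωB97M-V/def2-TZVP//B3LYP-D3(BJ)/def2-SVP in the gas phase. Treating the low modes after Grimme gives a barrier that comes to 43.9 kcal/mol in free energy (low modes after Grimme, 1 atm) above the separated molecules at ωB97M-V/def2-TZVP//B3LYP-D3(BJ)/def2-SVP in the gas phase. A change of standard state leaves a barrier that comes to 41.5 kcal/mol in free energy (harmonic, 1 M) above the separated molecules at ωB97M-V/def2-TZVP//B3LYP-D3(BJ)/def2-SVP in the gas phase. With the Grimme treatment, the same change of standard state leaves a barrier that comes to 42.0 kcal/mol in free energy (low modes after Grimme, 1 M) above the separated molecules at ωB97M-V/def2-TZVP//B3LYP-D3(BJ)/def2-SVP in the gas phase.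

The next variation keeps the structures and replaces the method of the energy. Side by side, with the saddle point and the minima on both sides kept as optimised at B3LYP-D3(BJ)/def2-SVP, the barrier in electronic energy above the separated molecules in the gas phase comes to 23.8 kcal/mol at B3LYP-D3(BJ)/def2-SVP, 20.3 kcal/mol at PBE0-D3(BJ)/def2-SVP, 31.4 kcal/mol at ωB97X-D/6-311+G(d,p), 28.3 kcal/mol at ωB97X-D/def2-SVP and 34.9 kcal/mol at ωB97M-V/def2-TZVP.

A continuum medium comes last. For the first solvent, at B3LYP-D3(BJ)/def2-SVP, in electronic energy, the SMD (solvation model based on density) continuum model of toluene in place of the gas phase moves the barrier, counted from the separated molecules, by 0.1 kcal/mol: the two values count as about the same. For the second solvent, at B3LYP-D3(BJ)/def2-SVP, in electronic energy, the SMD (solvation model based on density) continuum model of acetonitrile in place of the gas phase moves the barrier, counted from the separated molecules, by 0.0 kcal/mol: the two values count as about the same.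

The step ends with a reaction energy that comes to -39.2 kcal/mol in electronic energy between the minima at the two ends of the path at ωB97M-V/def2-TZVP//B3LYP-D3(BJ)/def2-SVP in the gas phase.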